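How high is the barrier of `FC(F)[C:8]1=[CH:1][CH2:4]C[CH2:5]1>>FC(F)[C:8]1=[CH:5]C[CH:4]=[CH:1]1.[H][H]`, and which of its numbers should I quote?

Start with what sits around the reacting atoms. The reactant `FC(F)[C:8]1=[CH:1][CH2:4]C[CH2:5]1` is a five-membered ring with a double bond between C8 and C1, and C8 carries the difluoromethyl group. C4 stands next to C1 and bears H4; C5 stands next to C8 and bears H5. A methylene carbon links C4 and C5 to close the ring. As drawn, from left to right, this step is a loss of dihydrogen from a five-membered ring (a 1,4-elimination across the ring). So H4-C4 and C5-H5 break, and the H4-H5 bond forms. C4-C1 rises to a double bond, C8-C5 rises to a double bond, and C1-C8 drops to a single bond.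

What would one expect from these structures alone? The forecaster reasoned that two strong carbon-hydrogen bonds must stretch before the new bond can pay back. It expected a demanding step on that account. The forecaster judged that the difluoromethyl group would take no direct part and would ease the barrier only slightly. It reasoned that the new pi bond and the conjugation of the diene would leave the cost of the broken bonds unpaid, and it expected the step to be clearly uphill.

To put numbers on this, note that energies are given in electronic energy at ωB97M-V/def2-TZVP//B3LYP-D3(BJ)/def2-SVP in the gas phase, unless something else is named, and a barrier is counted from the reactant at its lowest located minimum. For the climb to the saddle point, the calculation arrives at a barrier in electronic energy above the reactant at its lowest located minimum at ωB97M-V/def2-TZVP//B3LYP-D3(BJ)/def2-SVP in the gas phase that comes to 66.0 kcal/mol. The blind forecast of 64.0 kcal/mol for the barrier in electronic energy above the reactant at its lowest located minimum at ωB97M-V/def2-TZVP//B3LYP-D3(BJ)/def2-SVP in the gas phase was 2.0 kcal/mol too low, which counts as a hit. Comparing the two sides of the step brings us to a reaction energy in electronic energy between the separate, relaxed molecules of the two sides at ωB97M-V/def2-TZVP//B3LYP-D3(BJ)/def2-SVP in the gas phase that comes to 33.9 kcal/mol. The blind forecast of 30.0 kcal/mol for the reaction energy in electronic energy between the separate, relaxed molecules of the two sides at ωB97M-V/def2-TZVP//B3LYP-D3(BJ)/def2-SVP in the gas phase was 3.9 kcal/mol too low.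

Now to your second question, which number to quote. Each kind of energy attaches its own number to the one saddle point. Zero-point energy is the energy of vibration that every molecule retains at its lowest quantum level. Including it yields a barrier in electronic energy with zero-point energy above the reactant at its lowest located minimum at ωB97M-V/def2-TZVP//B3LYP-D3(BJ)/def2-SVP in the gas phase that comes to 61.0 kcal/mol. Next comes a barrier in enthalpy above the reactant at its lowest located minimum at ωB97M-V/def2-TZVP//B3LYP-D3(BJ)/def2-SVP in the gas phase that comes to 60.6 kcal/mol. Going from electronic energy to enthalpy at B3LYP-D3(BJ)/def2-SVP in the gas phase lowers the barrier, counted from the reactant at its lowest located minimum, by 5.4 kcal/mol. The step from there to thermal free energy gives a barrier in free energy (harmonic, 1 atm) above the reactant at its lowest located minimum at ωB97M-V/def2-TZVP//B3LYP-D3(BJ)/def2-SVP in the gas phase that comes to 60.9 kcal/mol. Going from electronic energy to free energy (harmonic, 1 atm) at B3LYP-D3(BJ)/def2-SVP in the gas phase lowers the barrier, counted from the reactant at its lowest located minimum, by 5.1 kcal/mol. Changing how the low modes are treated gives a barrier in free energy (low modes after Grimme, 1 atm) above the reactant at its lowest located minimum at ωB97M-V/def2-TZVP//B3LYP-D3(BJ)/def2-SVP in the gas phase that comes to 61.2 kcal/mol. The final thing to vary is the standard state, which gives a barrier in free energy (harmonic, 1 M) above the reactant at its lowest located minimum at ωB97M-V/def2-TZVP//B3LYP-D3(BJ)/def2-SVP in the gas phase that comes to 60.9 kcal/mol and, with the low modes treated the other way, a barrier in free energy (low modes after Grimme, 1 M) above the reactant at its lowest located minimum at ωB97M-V/def2-TZVP//B3LYP-D3(BJ)/def2-SVP in the gas phase that comes to 61.2 kcal/mol.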